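Look at the two reactants as drawn before you think about any energy. The methyl member is `[H]/N=C(\C)OCC=O`, and its step with labels reads `[H]/[N:2]=[C:4](\C)OC[CH:5]=O>>C[C@@H:4]1OC[C:5](=O)[NH:2]1`. The hydrogen member is `[H]/[N:2]=[CH:4]/OC[CH:5]=O`, and it goes to `O=[C:5]1CO[CH2:4][NH:2]1`. In each chain, C4 is double-bonded to N2 and carries an ether oxygen, a methylene group comes next, and the chain ends in the aldehyde carbon C5 with its hydrogen H5.

What has to happen? N2-C5 forms, C4-H5 forms, and C5-H5 breaks. In the drawn structures C4-N2 drops to a single bond. The product is a five-membered ring with an amide group in it. The reacting atoms themselves form a ring of four atoms at the transition state.

Where does the one change sit? It sits on C4 itself, the atom that receives H5.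

A forecaster who saw only the structures reasoned that a methyl group would push electron density toward C4. It thought that the arriving hydrogen would bring still more density there, and that an alkyl group would do nothing to stabilise it. The forecaster also expected the methyl group to stabilise the starting double bond, so that more stabilisation would be given up on the way. It pictured the methyl group as standing in the path that H5 would have to take. The forecaster therefore expected the hydrogen member to have the lower barrier, by a moderate gap.

One convention for the energies: what follows is electronic energy at ωB97M-V/def2-TZVP on geometries from B3LYP-D3(BJ)/def2-SVP in the gas phase wherever nothing else is named, with each barrier counted from the minimum at the reactant end of the path. As to the order of the two barriers, the blind forecast that the hydrogen member would have the lower barrier does not hold: the barrier in electronic energy above the minimum at the reactant end of the path at ωB97M-V/def2-TZVP//B3LYP-D3(BJ)/def2-SVP in the gas phase for the hydrogen member, 66.4 kcal/mol, is higher than that for the methyl member, 62.5 kcal/mol. On the size of the difference, the blind forecast of 3.0 kcal/mol for the gap by which the hydrogen member would lie below the other, both barriers taken in electronic energy above the minimum at the reactant end of the path at ωB97M-V/def2-TZVP//B3LYP-D3(BJ)/def2-SVP in the gas phase, came out 6.9 kcal/mol too large. Between the two members, then, the barrier in electronic energy above the minimum at the reactant end of the path at ωB97M-V/def2-TZVP//B3LYP-D3(BJ)/def2-SVP in the gas phase of the methyl member lies 3.9 kcal/mol below that of the hydrogen member.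

Now go to the two transition states. For what follows, bond orders are Wiberg bond orders in the IAO basis and charges are IAO charges, at B3LYP-D3(BJ)/def2-SVP. How far have the bonds come? In the calculation, the two members are about the same in the share of its change in bond order that C4-H5 has made, the share of its change in bond order that N2-C5 has made, the share of its change in bond order that C5-H5 has made, the charge on C5 and the charge on N2, all at the transition state. As for the position along the path, the transition state is central in both members.

What does the atom that carries the varied group show? At C4, the charge on C4 at the transition state of the methyl member, 0.40 e, is more positive than that at the transition state of the hydrogen member, 0.25 e. The calculation also finds a charge of -0.13 e on H5 at the transition state of the methyl member and a charge of -0.11 e on H5 at the transition state of the hydrogen member.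

Where does each step end? At the product side, the reaction energy in electronic energy between the minima at the two ends of the path at ωB97M-V/def2-TZVP//B3LYP-D3(BJ)/def2-SVP in the gas phase for the hydrogen member, -18.7 kcal/mol, and that for the methyl member, -18.6 kcal/mol, are about the same.

You can also see both barriers at the level of the geometries themselves. The methyl member has a 60.8 kcal/mol barrier in electronic energy above the minimum at the reactant end of the path at B3LYP-D3(BJ)/def2-SVP in the gas phase for the methyl member. The hydrogen member has a 64.9 kcal/mol barrier in electronic energy above the minimum at the reactant end of the path at B3LYP-D3(BJ)/def2-SVP in the gas phase for the hydrogen member.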